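`C[C:9](=[O:6])/[CH:5]=[CH:7]\[O:8][SiH2:4]c1c(F)c(F)c(F)c(F)c1F`

How high is the barrier when Si4 passes from O8 to O6, and what has to happen along the way?

Begin with the two bonds at silicon: the bond to make is O6-Si4 and the bond to break is O8-Si4, in the reaction `C[C:9](=[O:6])/[CH:5]=[CH:7]\[O:8][SiH2:4]c1c(F)c(F)c(F)c(F)c1F>>C/[C:9]([O:6][SiH2:4]c1c(F)c(F)c(F)c(F)c1F)=[CH:5]/[CH:7]=[O:8]`. Read the left side atom by atom. C9 carries a methyl group and is double-bonded to O6. C9 is joined by a single bond to C5, C5 is double-bonded to C7, and C7 is singly bonded to O8. O8 carries Si4, and Si4 carries two hydrogens and a pentafluorophenyl ring. As drawn, C9 and O8 stand on the same side of the C5-C7 double bond, and the two oxygens sit at the two ends of one chain, with three carbons between them.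

Now count bonds. O6 starts with two bonds, both to C9. On the right it still has two, one to C9 and one to Si4, so O6-C9 drops to a single bond. O8 starts with one bond to C7 and one to Si4. With Si4 gone, C7-O8 rises to a double bond. That leaves the carbons to settle: C9 and C7 each need four bonds, so C9-C5 rises to a double bond and C5-C7 drops to a single bond. The double bonds have traded places along the chain, and all six changes belong to one step as drawn. C9 keeps its methyl group and C7 keeps its hydrogen, so the two sides are different compounds, one with the carbonyl group at C9 and the other with it at C7. The height of the barrier between them is a question for the calculation.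

No structure was relaxed in a solvent: each number there rests on single points at the gas-phase geometries and is set against the gas phase; energies are electronic, at B3LYP-D3(BJ)/def2-SVP, the barrier counted from the minimum at the reactant end of the path; 0.5 kcal/mol or less counts as about the same. The calculation finds a barrier of 4.2 kcal/mol in the gas phase. In the conductor-like model acetonitrile lowers the barrier by 1.7 kcal/mol and toluene lowers it by 1.0 kcal/mol. In SMD acetonitrile lowers the barrier by 1.9 kcal/mol and toluene lowers it by 0.9 kcal/mol. For each solvent the two continuum models, the conductor-like one and SMD, give barriers within 0.5 kcal/mol of each other. Si4 stays bonded to its pentafluorophenyl ring and its two hydrogens from the left side to the right. The charges are IAO charges. The labelled atoms are the carbonyl oxygen O6, the carbonyl carbon C9, the two doubly bonded carbons C5 and C7, the oxygen O8 and the silicon Si4, and at them O6-Si4 forms, O8-Si4 breaks, C9-C5 and C7-O8 rise to double bonds, and O6-C9 and C5-C7 drop to single bonds. The labelled atoms bear about as much charge, whatever its sign, at the transition state as at the reactant end of the path. Of every 100 steps computed alike whose labelled atoms bear about as much charge, signs aside, at the transition state, acetonitrile in the conductor-like model lowers the barrier in 46, leaves it about the same in 36 and raises it in 18: this step is one of the 46 with the lower barrier; in SMD acetonitrile lowers this step's barrier.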